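Start with what is drawn. The diene `[CH2:1]=[CH:4]/[CH:7]=[CH:9]/Cl` carries a chlorine on C9, one of its two ends, while the other end, C1, is a plain methylene. The partner `CC(C)[CH:6]=[O:2]` is an aldehyde whose carbonyl carbon C6 bears an isopropyl group. C9-C6 forms and C1-O2 forms, and the product `CC(C)[C@H:6]1[O:2][CH2:1][CH:4]=[CH:7][C@@H:9]1Cl` is a six-membered ring with one oxygen in it, chlorine and isopropyl on neighbouring ring carbons. C7-C4 rises to a double bond, and C1-C4, C7-C9 and C6-O2 drop to single bonds. The path treated is the exo one.

The forecaster reasoned that a simple aliphatic aldehyde and a diene bearing only a chlorine should be poorly paired electronically. It also expected the chlorine on C9 and the branched group on C6 to get in each other's way where the carbon-carbon bond is made, so the climb should be that of an unassisted thermal addition to a carbonyl group. For the energy of reaction, the forecaster argued that trading two pi bonds for two sigma bonds should pay, but that giving up a strong carbonyl pi bond would keep the gain moderate.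

A word on conventions: unless something else is named, an energy here is an electronic energy at ωB97M-V/def2-TZVP on geometries from B3LYP-D3(BJ)/def2-SVP in the gas phase, and a barrier is counted from the separated molecules. For this saddle point the calculation finds a barrier in electronic energy above the separated molecules at ωB97M-V/def2-TZVP//B3LYP-D3(BJ)/def2-SVP in the gas phase that comes to 27.8 kcal/mol. On the height of the climb: the blind forecast of 28.0 kcal/mol for the barrier in electronic energy above the separated molecules at ωB97M-V/def2-TZVP//B3LYP-D3(BJ)/def2-SVP in the gas phase was 0.2 kcal/mol too high, which counts as a hit. The blind forecast of -18.0 kcal/mol for the reaction energy in electronic energy between the separate, relaxed molecules of the two sides at ωB97M-V/def2-TZVP//B3LYP-D3(BJ)/def2-SVP in the gas phase was 9.6 kcal/mol too high.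

That same saddle point can be quoted in other ways. With vibrations included at their lowest level it has a barrier in electronic energy with zero-point energy above the separated molecules at ωB97M-V/def2-TZVP//B3LYP-D3(BJ)/def2-SVP in the gas phase that comes to 30.0 kcal/mol, and with thermal terms a barrier in enthalpy above the separated molecules at ωB97M-V/def2-TZVP//B3LYP-D3(BJ)/def2-SVP in the gas phase that comes to 28.9 kcal/mol. The free energy of activation is the gap in free energy between the transition state and whatever point the count begins at. Here it appears as a barrier in free energy (harmonic, 1 atm) above the separated molecules at ωB97M-V/def2-TZVP//B3LYP-D3(BJ)/def2-SVP in the gas phase that comes to 43.5 kcal/mol. Treating the soft vibrations differently leaves a barrier in free energy (low modes after Grimme, 1 atm) above the separated molecules at ωB97M-V/def2-TZVP//B3LYP-D3(BJ)/def2-SVP in the gas phase that comes to 44.0 kcal/mol. Changing the standard state of the harmonic value yields a barrier in free energy (harmonic, 1 M) above the separated molecules at ωB97M-V/def2-TZVP//B3LYP-D3(BJ)/def2-SVP in the gas phase that comes to 41.6 kcal/mol.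

The remaining choice is where to start counting. Diene and aldehyde form a complex on the way in, and from there the step has a barrier in electronic energy above the complex of the two partners at ωB97M-V/def2-TZVP//B3LYP-D3(BJ)/def2-SVP in the gas phase that comes to 30.4 kcal/mol.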